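Reading only the drawing, what changes in this step, atom by atom, and what sits at each reacting atom?

Begin with the groups on the reacting atoms, in the reaction as drawn: `CC(=O)[N:6]=[S@@:3](C(F)(F)F)[CH2:1][CH:7]=[CH2:5]>>CC(=O)[N:6]([CH2:5][CH:7]=[CH2:1])[S:3]C(F)(F)F`. The step drawn here, read from left to right, is a [2,3] rearrangement of an allyl sulfilimine to an N-allyl sulfenamide.

Take the left side. The reactant has sulfur at its centre: S3 carries a trifluoromethyl group, an allyl chain bound through C1, and a double bond to N6, and it is drawn with a defined configuration. N6 bears an acetyl group, and its other partner is S3. The chain is C1, a methylene group, then C7, which bears one hydrogen, then C5, a methylene end doubly bonded to C7.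

Now the right side. The product has N6 at its centre, with three single bonds: to the acetyl carbon, to S3 and to C5. S3 has two partners, N6 and the trifluoromethyl carbon, and carries no configuration mark. The new bond is C5-N6, and C1-S3 is gone. Within the chain, C7-C1 rises to a double bond and C5-C7 drops to a single bond, which leaves C1 as the methylene end. The sulfur-nitrogen bond, double on the left, is single on the right.

A reaction energy is the difference between the reactant and the product, each at its lowest located minimum; both levels are run on one set of geometries, from B3LYP-D3(BJ)/def2-SVP; the comparison is of electronic energies in the gas phase. From M06-2X/def2-TZVP to ωB97M-V/def2-TZVP this step's reaction energy goes from -31.2 kcal/mol to -29.4 kcal/mol; the shift is +1.8 kcal/mol. In this class, with 70 steps counted, shifts run from +0.4 kcal/mol to +1.8 kcal/mol in eight cases of ten, with a median of +1.2 kcal/mol; this step is among those counted and lies at the upper end of that span. For a further step of this class, the reaction energy at ωB97M-V/def2-TZVP is estimated as the one at M06-2X/def2-TZVP plus 1.2 kcal/mol, with a margin of 0.8 kcal/mol, that span's farthest reach from its median; what the margin covers is the shift's spread among the counted steps, not the error of either level; 0.8 kcal/mol of margin on a median of 1.2 kcal/mol is more than half: what carries to a further step is the direction of the shift more than its size. Worked on this step, -31.2 kcal/mol plus 1.2 kcal/mol makes -30.0 kcal/mol; the value computed at ωB97M-V/def2-TZVP is -29.4 kcal/mol; the two values lie 0.6 kcal/mol apart, inside the margin; taken over unchanged, the value at M06-2X/def2-TZVP would lie 1.8 kcal/mol from the one at ωB97M-V/def2-TZVP.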